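Groups first, straight off the drawing: `CC[C:3](C(=O)OC)=[N+:4]=[N-:7].Cl[C:8]#[CH:1]>>CC[C@:3]1(C(=O)OC)[N:4]=[N:7][C:8](Cl)=[CH:1]1`. The diazo compound has its carbon C3 carrying an ethyl group and a methyl ester group, the ester attached through its carbonyl carbon, with no hydrogen on C3. N4 is the middle nitrogen, drawn with the positive charge, and N7 the end nitrogen, drawn with the negative charge. The partner is chloroacetylene: C8 carries the chlorine, C1 carries the one hydrogen, and the two are joined by the triple bond C1-C8. Two bonds form: C3-C1 joins the diazo carbon to the hydrogen-bearing alkyne carbon, and N7-C8 joins the end nitrogen to the chlorine-bearing one. In the same step C3-N4 drops to a single bond and C1-C8 goes from triple to double. New in the product is a ring of five atoms, closed by those two bonds, with the charges on N4 and N7 gone: C3 now has four single bonds and is drawn as a stereocentre, C8 bears chlorine and N7, and C1 bears its hydrogen and C3.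

31 reactions that we have computed ourselves make up a card (the numbers of one class's reactions, counted together) of this reaction's class: each is, as drawn, a 1,3-dipolar cycloaddition of a diazo compound to an alkyne; without exception they pair a diazo compound with a terminal alkyne; of each the card counts the path that bonds the substituted carbon of the alkyne to the nitrogen end of the dipole. The level is ωB97M-V/def2-TZVP//B3LYP-D3(BJ)/def2-SVP in the gas phase, the energies are electronic, and a barrier counts from the separated molecules. From 10.4 kcal/mol to 18.7 kcal/mol run the middle eight tenths of the card's barriers; the median of all is 15.5 kcal/mol. For a member left out, the estimate by the others' median lies 2.5 kcal/mol from its calculated barrier on the mean; it comes within two kcal/mol for 55% of the members. For this reaction the estimate, the median of the other members, is 15.4 kcal/mol. This reaction's own calculation finds a barrier of 17.0 kcal/mol. Of the card's barriers eight in ten fill a range, and this one lies inside it. The estimate missed by 1.6 kcal/mol, too low; that is smaller than the card's mean error of 2.5 kcal/mol. At the saddle point, C3-C1 spans 2.17 Å to 2.25 Å over the card's middle eight tenths, is estimated at 2.22 Å and calculated at 2.25 Å; N7-C8 spans 2.26 Å to 2.41 Å over the card's middle eight tenths, is estimated at 2.36 Å and calculated at 2.29 Å.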